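`C/[CH:2]=[CH:5]/[CH2:6][O:11][c:8]1cc[c:9](CO)[cH:7][cH:10]1`

On the left of the drawing a benzene ring carries an ether oxygen, O11, at C8 and a hydroxymethyl group at C9, across the ring from C8: `C/[CH:2]=[CH:5]/[CH2:6][O:11][c:8]1cc[c:9](CO)[cH:7][cH:10]1>>C[C@@H:2]([CH:5]=[CH2:6])[C@H:10]1[C:8](=[O:11])C=C[C:9](CO)=[CH:7]1`. O11 also holds a butenyl chain through its methylene carbon C6. From C6 the chain runs to C5 and on to C2; C5 and C2 share the double bond, and C2 carries the methyl group. Next to C8 on the ring stands C10, which bears a hydrogen. Beside C10 comes C7, also with a hydrogen, and C7 links on to C9. Two unlabelled ring carbons complete the ring between C8 and C9.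

Trace a path from C2 through C5, C6, O11 and C8 to C10, and it passes through six atoms. Its two ends, C2 and C10, share no bond in the ether. Setting the two sides of the drawing against each other, one bond forms, one breaks, and the other six change order.

C10-C2 forms. O11-C6 breaks. O11 stays on C8, and C8-O11 rises to a double bond, giving a ketone. In the chain, C6-C5 rises to a double bond and C5-C2 drops to a single bond. The chain now hangs from the ring by C2, the carbon with the methyl group, and its double bond ends in the methylene carbon C6. On the ring, C10-C8 drops to a single bond, C10-C7 drops to a single bond, and C7-C9 rises to a double bond.

C10 ends up with four single bonds: to C2, C8, C7 and its hydrogen. The ring on the right is a cyclohexadienone, and the hydroxymethyl group is still on C9. C2 and C10 are both stereocentres in the product as drawn. At the transition state, C2, C5, C6, O11, C8 and C10 form a ring of six atoms in a boat shape, and C7 and C9 lie outside it.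

Energies are electronic, at B3LYP-D3(BJ)/def2-SVP; the barrier is counted from the minimum at the reactant end of the path; each number in a solvent rests on single points at the gas-phase geometries and is set against the gas phase; 0.5 kcal/mol or less counts as about the same. For this rearrangement the calculation finds a barrier of 35.8 kcal/mol in the gas phase. In the conductor-like model acetonitrile lowers the barrier by 2.7 kcal/mol and toluene lowers it by 1.4 kcal/mol. In SMD acetonitrile lowers the barrier by 1.5 kcal/mol and toluene lowers it by 0.4 kcal/mol: the second counts as about the same as in the gas phase. The two continuum models part most for acetonitrile: SMD gives a barrier 1.2 kcal/mol higher than the conductor-like model. Charges are IAO charges. The labelled atoms as drawn are the ring carbons C7, C8, C9 and C10, the oxygen O11, and the chain carbons C2, C5 and C6, and at them C10-C2 forms, O11-C6 breaks, C8-O11 rises to a double bond, C6-C5 rises to a double bond, C10-C8 drops to a single bond, C5-C2 drops to a single bond, C10-C7 drops to a single bond, and C7-C9 rises to a double bond. The labelled atoms bear 0.25 e more charge, whatever its sign, at the transition state than at the reactant end of the path. In every 100 of the 2,962 steps computed alike whose labelled atoms bear over 0.10 e more charge, signs aside, at the transition state, acetonitrile in the conductor-like model lowers the barrier in 71, raises it in 9 and leaves it about the same in 20: this step belongs to the 71 with the lower barrier; in SMD acetonitrile lowers this step's barrier.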